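Which bonds have to be made and broken in `C[CH:2]=[N+:8]=[N-:3].C[C:9](C)=[CH2:5]>>C[C@H:2]1[N:8]=[N:3][C:9](C)(C)[CH2:5]1`? You make C2-C5 and N3-C9, two new bonds; C2-N8 drops to a single bond, and C5-C9 drops to a single bond. The step drawn here, read from left to right, is a 1,3-dipolar cycloaddition of a diazo compound to an alkene. What are the molecules? On the left, `C[CH:2]=[N+:8]=[N-:3]` is diazoethane: C2 carries a methyl group and one hydrogen, N8 is the central nitrogen with the formal plus charge, and N3 at the end has the formal minus charge. Its partner `[CH2:5]=[C:9](C)C` is isobutene, with C5 as a methylene end and two methyl groups on C9. On the right stands a single molecule, the pyrazoline `C[C@@H:2]1[CH2:5][C:9](C)(C)[N:3]=[N:8]1`, a ring of five atoms in the order C2, N8, N3, C9, C5, with both formal charges gone. What is new at C2? It is a stereocentre, drawn with one configuration.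

A reaction energy is the difference between the separate, relaxed molecules of the two sides; the geometries come from B3LYP-D3(BJ)/def2-SVP and stay the same at both levels; the energies are electronic, in the gas phase. This step's reaction energy is -36.0 kcal/mol at B3LYP-D3(BJ)/def2-SVP and -32.1 kcal/mol at B3LYP-D3(BJ)/def2-TZVP; that is a shift of +3.9 kcal/mol. Over 719 counted steps of this class, the same change of level shifts the reaction energy by +4.7 kcal/mol in the median, by +3.8 kcal/mol to +6.3 kcal/mol in eight of ten; this step is among those counted and lies inside that span. For a further step in this class, add 4.7 kcal/mol to its reaction energy at B3LYP-D3(BJ)/def2-SVP to estimate the one at B3LYP-D3(BJ)/def2-TZVP, with a margin of 1.6 kcal/mol, that span's farthest reach from its median; such a margin covers the move from one level to the other and says nothing of the error left at the second. Worked on this step, -36.0 kcal/mol plus 4.7 kcal/mol makes -31.3 kcal/mol, where B3LYP-D3(BJ)/def2-TZVP gives -32.1 kcal/mol; 0.8 kcal/mol apart, inside the margin. With the geometries unchanged, a better level, ωB97M-V/def2-TZVP, gives this step a reaction energy of -42.5 kcal/mol.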